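Which bonds have to be made and broken in `N#Cc1cccc([C@@H:4]([CH3:8])[O:3][CH:7]=[O:2])c1>>N#Cc1cccc([CH:4]=[CH2:8])c1.[O:3]=[CH:7][OH:2]`, and what sits at the atoms that react?

The step drawn here, read from left to right, is an ester pyrolysis (syn elimination of an acid from a carboxylic or carbonic ester).

Let us go through the bonds patiently, one at a time. Two bonds break, H8-C8 and C4-O3, and one new bond forms, H8-O2. Three other bonds stay in place and change their order: C8-C4 rises to a double bond, O3-C7 rises to a double bond, and C7-O2 drops to a single bond. No atom carries a formal charge on either side of the arrow.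

Now look at what sits around those atoms in the reactant, `[CH3:8][C@@H:4]([O:3][CH:7]=[O:2])c1cccc(C#N)c1`, a formate ester. In the ester group, O3 is the oxygen that links C7 to C4, and O2 is the carbonyl oxygen on C7. Beyond its two oxygens, C7 bears one hydrogen. C4 is a stereocentre as drawn: it bears O3, one hydrogen, the methyl carbon C8 and a benzene ring. C8 bears three hydrogens, and H8 is one of these three. The benzene ring has six carbons and carries a cyano group meta to C4. Neither the ring nor the cyano group has a bond on the list of changes.

At the saddle point the reacting atoms H8, C8, C4, O3, C7 and O2 form a ring of six atoms.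

On the right, the alkene `[CH2:8]=[CH:4]c1cccc(C#N)c1` has C4 bearing one hydrogen and the benzene ring, and C8 bearing two hydrogens, while `[O:3]=[CH:7][OH:2]`, formic acid, carries the former H8 on O2.

On geometries from B3LYP-D3(BJ)/def2-SVP throughout: electronic energies in the gas phase, with barriers from the reactant at its lowest located minimum.

At B3LYP-D3(BJ)/def2-SVP this step's barrier is 44.4 kcal/mol, at B3LYP-D3(BJ)/def2-TZVP 43.2 kcal/mol: a move by -1.2 kcal/mol.

That move has a median of -1.1 kcal/mol in its class (151 steps computed alike) and runs from -1.7 kcal/mol to 0.0 kcal/mol in eight of ten: this step lies inside that span.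

A next step of this class computed alike: its barrier at B3LYP-D3(BJ)/def2-SVP plus the class's median, give or take 1.1 kcal/mol, is what to expect at B3LYP-D3(BJ)/def2-TZVP: it held in eight of ten or more of these steps.

On this step itself 44.4 kcal/mol with the median added gives 43.3 kcal/mol, 0.1 kcal/mol from the 43.2 kcal/mol at B3LYP-D3(BJ)/def2-TZVP: within that allowance; with nothing added the two barriers lie 1.2 kcal/mol apart; this step is one of the 151 steps counted. This step's barrier is better taken from ωB97M-V/def2-TZVP, which on the same geometries gives 50.6 kcal/mol.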